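Bonds to settle in `N#CC[C:9]#[N+:8][S-:5].CC[CH:7]=[C:6](C)C>>CC[C@@H:7]1[C:9](CC#N)=[N:8][S:5][C:6]1(C)C`: C9-C7 and S5-C6 have to be made, and C9-N8 and C7-C6 each have to give up one bond. The step drawn here, read from left to right, is a 1,3-dipolar cycloaddition of a nitrile sulfide to an alkene.

The left molecule is the nitrile sulfide, with a chain of three reacting atoms: C9, N8 and S5. C9 is triple-bonded to N8, N8 carries a formal plus charge, and S5, at the end of the chain, carries a formal minus charge and has nothing else attached. On its other side C9 bears a methylene group, and that methylene bears a cyano group. The cyano group is a bystander: its carbon-nitrogen triple bond stands unchanged on both sides of the arrow.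

The right molecule is the alkene, and its two reacting atoms are C7 and C6, joined by a double bond. C7 bears one hydrogen and an ethyl group. C6 bears two methyl groups and no hydrogen.

The pairing as drawn: C9 meets C7, the end with the hydrogen and the ethyl group, and S5 meets C6, the end with the two methyl groups. Two bonds form, C9-C7 and S5-C6. C9-N8 is a triple bond on the left and a double bond on the right. C7-C6 drops to a single bond. The nitrogen-sulfur single bond is drawn on both sides, and nothing leaves: every atom of both molecules ends up in the one product.

New in the product is a five-membered ring of C7, C9, N8, S5 and C6, with no formal charges left. C9 now carries the ring double bond to N8 and keeps its side chain, C7 is a stereocentre, drawn as one configuration, and C6 holds S5 beside its two methyl groups.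

In this class two molecules meet at the saddle point; level, geometries and harmonic frequencies: B3LYP-D3(BJ)/def2-SVP; ideal gases, 298.15 K, 1 atm each; barriers count from the separated molecules. Added here are the changes in zero-point energy and thermal enthalpy and the entropy term, which is minus the temperature times the change in entropy. This reaction's barrier: 3.6 kcal/mol in electronic energy, 17.9 kcal/mol in free energy; the correction is +14.3 kcal/mol. The entropy term alone comes to +13.7 kcal/mol: at the saddle point two molecules move as one unit, and free motion has turned into vibration. 491 reactions of the class are counted: their median correction is +13.3 kcal/mol, and four of five run from +12.2 kcal/mol to +14.8 kcal/mol; here it lies inside that range. Adding 13.3 kcal/mol to the electronic barrier of each of these reactions gave the one in free energy to within 1.5 kcal/mol in at least four cases in five: the margin to keep. Here: 3.6 kcal/mol plus 13.3 kcal/mol makes 16.9 kcal/mol, against 17.9 kcal/mol computed: 1.0 kcal/mol apart, inside the margin.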